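What could the forecaster see? The structures, the bonds that change, the level, the medium and the question. It saw no number of the calculation. I write the step down as drawn: `COC(=O)C[S@@:3](=[O:9])[S:6][CH:8]1CCCC1>>COC(=O)C[S:3][OH:9].C1CC[C:8](=[S:6])C1`.

As drawn, from left to right, this step is a syn elimination of a thiosulfinate over five centres, giving a thiocarbonyl compound and a sulfenic acid.

I read the structures first. S3 carries O9, S6 and a methylene group that leads to the ester group. S6 is joined to C8. C8 belongs to a ring of five carbons as drawn, and it carries H8. Now I count the changes. H8-O9 forms. H8-C8 breaks. S6-S3 breaks. C8-S6 rises to a double bond. S3-O9 drops to a single bond. The reacting atoms are O9, S3, S6, C8 and H8, a ring of five atoms.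

Now the forecast. The forecaster reasoned that the weak S6-S3 bond would cost little to stretch. It reasoned that O9 could reach H8 with ease, and that the long bonds to sulfur would relax the ring. The forecaster argued that the new carbon-sulfur double bond would be a weak one. It concluded that the step would be mildly exothermic at best, and that the transition state should be central. The forecaster guessed a figure for the barrier from that balance. H8 should sit roughly midway between C8 and O9, and the forecaster guessed a length for each of H8-C8 and H8-O9.

I turn to the calculation and take the geometry first. The transition state carries a single imaginary frequency of 1003i cm-1. What moves in that mode? H8-O9 makes up 51% of the stretching of the three forming and breaking bonds in the imaginary mode. H8-C8 makes up 49% of the stretching of the three forming and breaking bonds in the imaginary mode. S6-S3 makes up 0% of the stretching of the three forming and breaking bonds in the imaginary mode. Around the reacting ring I read an angle H8-C8-S6-S3 of 1° at the transition state.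

Now the bond to be broken. The starting structure shows H8-C8 measuring 1.10 Å at the reactant end of the path. The optimised saddle point shows H8-C8 measuring 1.31 Å at the transition state. The forecast of 1.38 Å for H8-C8 was 0.07 Å too long, which counts as a hit.

Next I look at the bond to be made. The final structure has H8-O9 measuring 0.99 Å at the product end of the path. The saddle point has H8-O9 measuring 1.28 Å at the transition state. The forecast of 1.25 Å for H8-O9 was 0.03 Å too short, which counts as a hit.

The sulfur-sulfur bond is still open. I note S6-S3 measuring 2.24 Å at the reactant end of the path, then S6-S3 measuring 2.63 Å at the transition state.

How far has each bond come? I need a measure for that. The charges are IAO charges and the bond orders are of Wiberg's kind, in the IAO basis, at B3LYP-D3(BJ)/def2-SVP. I read an H8-O9 bond order of 0.41 at the transition state, an H8-C8 bond order of 0.47 and an S6-S3 bond order of 0.39. The bond order of S6-S3 at the transition state, 0.39, is smaller than that of H8-C8, 0.47. Two further bonds show a C8-S6 bond order of 1.33 at the transition state and an S3-O9 bond order of 1.13. Then I take the progress. H8-O9 has made 51% of its change in bond order. H8-C8 has made 48% of its change in bond order. S6-S3 has made 48% of its change in bond order. The three forming and breaking bonds have made 49% of their change in bond order on average. The step has a synchronicity of 0.98 at the transition state. The blind forecast that the transition state would be central holds: the saddle point is central. Along the path the bonds change in one stage.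

Now the energy. What follows is electronic energy at ωB97M-V/def2-TZVP on geometries from B3LYP-D3(BJ)/def2-SVP in the gas phase, with each barrier counted from the minimum at the reactant end of the path, wherever nothing else is named. Between the two ends, the calculation has a -1.1 kcal/mol reaction energy in electronic energy between the minima at the two ends of the path at ωB97M-V/def2-TZVP//B3LYP-D3(BJ)/def2-SVP in the gas phase.

How high is the climb? One set of structures, the saddle point and the minima on both sides as optimised at B3LYP-D3(BJ)/def2-SVP, gives a barrier in electronic energy above the minimum at the reactant end of the path in the gas phase of 13.6 kcal/mol at B3LYP-D3(BJ)/def2-SVP, 17.6 kcal/mol at B3LYP-D3(BJ)/6-31G(d), 14.0 kcal/mol at PBE0-D3(BJ)/def2-SVP, 17.0 kcal/mol at ωB97X-D/def2-SVP and 25.6 kcal/mol at ωB97M-V/def2-TZVP. The blind forecast of 27.0 kcal/mol for the barrier in electronic energy above the minimum at the reactant end of the path at ωB97M-V/def2-TZVP//B3LYP-D3(BJ)/def2-SVP in the gas phase was 1.4 kcal/mol too high, which counts as a hit.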